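Which bonds change in this step, and how high is its barrier: `F[C:5][Cl:1].Clc1ccccc1[SiH3:6]>>F[C@@H:5]([Cl:1])[SiH2:6]c1ccccc1Cl`?

Let us begin with the groups on the reacting atoms. As drawn, C5 has two bonds, one to a fluorine and one to Cl1. Si6 bears H6, two further hydrogens and a benzene ring, and the ring has a chlorine on the carbon next to the one joined to silicon. Partner A is `F[C:5][Cl:1]`, which bears Cl1 and C5, and partner B is `[SiH3:6]c1ccccc1Cl`, which bears H6 and Si6. The step drawn here, read from left to right, is an insertion of a singlet carbene into the Si-H bond of a hydrosilane.

Now compare the two sides of the drawing. Two bonds form, C5-Si6 and C5-H6, and one breaks, Si6-H6. The ring, its chlorine and the fluorine on C5 stay in place as drawn, and C5 ends up with four different groups around it.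

That leaves open questions. Does the path pass through an intermediate? What are the three distances at the saddle point? Which partner gives electrons to the other? What does each partner pay to reach its transition-state shape, and how high is the climb? Take them in turn.

As for the course of the path, the path has a single stage. Its saddle point has a single imaginary frequency of 755i cm-1, and the optimised structure shows lengths of 2.60 Å for C5-Si6 and 1.17 Å for C5-H6 and 1.86 Å for Si6-H6 at the transition state. Set those beside the ends of the path: the reactant side starts with an Si6-H6 distance of 1.49 Å at the reactant end of the path, and the product side has a C5-Si6 distance of 1.92 Å at the product end of the path and a C5-H6 distance of 1.10 Å.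

For the next question we need a measure: the bond orders are of Wiberg's kind, in the IAO basis and the charges are IAO charges, at B3LYP-D3(BJ)/def2-SVP. In those terms, how far has each bond come? C5-Si6 stands at 68% of its change in bond order at the transition state, and C5-H6 stands at 78% of its change in bond order. Si6-H6 and C5-H6 are about equally far along at the transition state. On average the three forming and breaking bonds stand at 75% of their change in bond order at the transition state, and the transition state is late.

Now the flow of electrons between the partners. Which one gives? Partner B has given up 0.37 e of charge at the transition state, and partner A has taken up 0.37 e of charge at the transition state. And the frontier orbitals of the two partners? The gap from the HOMO of partner A to the LUMO of partner B at B3LYP-D3(BJ)/def2-SVP, 6.6 eV, is larger than the gap from the HOMO of partner B to the LUMO of partner A at B3LYP-D3(BJ)/def2-SVP, 3.9 eV.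

Energies come next. The level is ωB97M-V/def2-TZVP//B3LYP-D3(BJ)/def2-SVP in the gas phase, the energies are given in electronic energy and a barrier is counted from the separated molecules, unless something else is named. What does it cost to bend each partner into its shape at the saddle point? The electronic distortion energy of partner A at B3LYP-D3(BJ)/def2-SVP in the gas phase, 2.0 kcal/mol, is smaller than that of partner B, 17.9 kcal/mol. How do those costs combine with the interaction between the bent partners? The 2.0 kcal/mol of electronic energy to distort partner A, the 17.9 kcal/mol of electronic energy to distort partner B and the electronic interaction energy of -13.9 kcal/mol between them add up to the barrier of 6.0 kcal/mol in electronic energy above the separated molecules at B3LYP-D3(BJ)/def2-SVP in the gas phase.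

How high is the climb from the separated molecules? The calculation arrives at a barrier of 12.1 kcal/mol in electronic energy above the separated molecules at ωB97M-V/def2-TZVP//B3LYP-D3(BJ)/def2-SVP in the gas phase. And where does the step end? It closes with a -69.5 kcal/mol reaction energy in electronic energy between the separate, relaxed molecules of the two sides at ωB97M-V/def2-TZVP//B3LYP-D3(BJ)/def2-SVP in the gas phase.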